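Start with the bonds, and read them off `CC[C:8](CC)([CH2:2]C(F)F)[S@@:1](C)=[O:4]>>CC[C:8](CC)=[CH:2]C(F)F.C[S:1][OH:4]`: H2-O4 forms, H2-C2 breaks and C8-S1 breaks. So H2 moves from C2 to O4, and S1 departs from C8 with O4 attached, as S1-O4 drops to a single bond. What becomes of the two carbons left behind? C2-C8 rises to a double bond, with C8 keeping its two ethyl groups and C2 keeping its difluoromethyl group. You finish with two separate molecules, `CCC(=CC(F)F)CC` and `CSO`. As drawn, from left to right, this step is a sulfoxide syn elimination.

Now, what do you quote as the barrier of this step? How high does the saddle point stand, and does the answer stay put when you change the kind of energy you count in?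

Fix the ground rules: what follows is electronic energy at ωB97M-V/def2-TZVP on geometries from B3LYP-D3(BJ)/def2-SVP in the gas phase, with each barrier counted from the reactant at its lowest located minimum, wherever nothing else is named. Counted that way, the step has a barrier of 30.6 kcal/mol above the reactant at its lowest located minimum, in electronic energy at ωB97M-V/def2-TZVP//B3LYP-D3(BJ)/def2-SVP in the gas phase.

Now go through the kinds of energy one at a time. What does zero-point energy do to that figure? The calculation gives a barrier of 26.4 kcal/mol above the reactant at its lowest located minimum, in electronic energy with zero-point energy at ωB97M-V/def2-TZVP//B3LYP-D3(BJ)/def2-SVP in the gas phase. Enthalpy comes next, with a barrier of 26.5 kcal/mol above the reactant at its lowest located minimum, in enthalpy at ωB97M-V/def2-TZVP//B3LYP-D3(BJ)/def2-SVP in the gas phase. And free energy? With harmonic modes, you read a barrier of 25.7 kcal/mol above the reactant at its lowest located minimum, in free energy (harmonic, 1 atm) at ωB97M-V/def2-TZVP//B3LYP-D3(BJ)/def2-SVP in the gas phase. Swap the treatment of the low modes and the step has a barrier of 26.0 kcal/mol above the reactant at its lowest located minimum, in free energy (low modes after Grimme, 1 atm) at ωB97M-V/def2-TZVP//B3LYP-D3(BJ)/def2-SVP in the gas phase.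

One choice remains: what reference does a free energy use? For a dissolved species, the standard state is the reference concentration at which its free energy is counted. Move the harmonic treatment to that concentration standard and you have a barrier of 25.7 kcal/mol above the reactant at its lowest located minimum, in free energy (harmonic, 1 M) at ωB97M-V/def2-TZVP//B3LYP-D3(BJ)/def2-SVP in the gas phase. The low-mode treatment, moved the same way, comes to a barrier of 26.0 kcal/mol above the reactant at its lowest located minimum, in free energy (low modes after Grimme, 1 M) at ωB97M-V/def2-TZVP//B3LYP-D3(BJ)/def2-SVP in the gas phase.

Where does the step lead? The path closes with a reaction energy of 11.4 kcal/mol between the minima at the two ends of the path, in electronic energy at ωB97M-V/def2-TZVP//B3LYP-D3(BJ)/def2-SVP in the gas phase. It also carries a reaction energy of 3.6 kcal/mol between the minima at the two ends of the path, in electronic energy at B3LYP-D3(BJ)/def2-SVP in the gas phase.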